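`C/[N+:1]([CH2-:7])=[CH:6]\C.C[C:4]#[C:3]CO`

What happens to the barrier of the ring-closing addition of an azomethine ylide to an internal alkyne when the hydroxymethyl group on C3 is exchanged for a methylthio group?

In `C/[N+:1]([CH2-:7])=[CH:6]\C.C[C:4]#[C:3]CO>>C[N:1]1[CH2:7][C:3](CO)=[C:4](C)[C@H:6]1C` the ylide carries a methyl group on C6, its other end C7 is a plain methylene, and N1 between them bears a methyl group as well. The alkyne carries a methyl group on C4 and the varied group on C3. In the second reaction the alkyne is `C[C:4]#[C:3]SC`, and the ylide stays the same. In both reactions C6-C4 and C7-C3 form, a ring of five atoms closes, C3-C4 drops from a triple to a double bond, and C6-N1 drops to a single bond. The exchange thus sits on C3, an atom that gains a bond. In the hydroxymethyl member a methylene carbon stands between C3 and the oxygen, whereas in the methylthio member the sulfur is bonded directly to C3.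

From these structures the forecaster reasoned that the hydroxymethyl group would act only through a mild inductive pull. That pull should lower the accepting orbital of the alkyne a little and help an electron-rich dipole. The hydroxyl hydrogen might also lean toward C7 in a weak contact that should stabilise the transition state. Sulfur on C3 was expected to donate lone-pair density into the triple bond. The forecaster argued that this donation would make C3 less electrophilic toward the nucleophilic end C7. The forecaster concluded that the hydroxymethyl member would have the lower barrier. It guessed a definite size for the gap between them.

Unless the sentence names something else, read every energy as electronic energy at ωB97M-V/def2-TZVP on geometries from B3LYP-D3(BJ)/def2-SVP in the gas phase and every barrier as measured from the separated molecules. The blind forecast that the hydroxymethyl member would have the lower barrier does not hold: the barrier in electronic energy above the separated molecules at ωB97M-V/def2-TZVP//B3LYP-D3(BJ)/def2-SVP in the gas phase for the hydroxymethyl member, -1.8 kcal/mol, is higher than that for the methylthio member, -3.2 kcal/mol. As for the size of the effect, the blind forecast of 2.0 kcal/mol for the gap by which the hydroxymethyl member would lie below the other, both barriers taken in electronic energy above the separated molecules at ωB97M-V/def2-TZVP//B3LYP-D3(BJ)/def2-SVP in the gas phase, came out 3.4 kcal/mol too large. Taken from the hydroxymethyl member to the methylthio member, the barrier in electronic energy above the separated molecules at ωB97M-V/def2-TZVP//B3LYP-D3(BJ)/def2-SVP in the gas phase of the methylthio member lies 1.4 kcal/mol below that of the hydroxymethyl member.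

What do the transition states look like? Charges are IAO charges and bond orders are Wiberg bond orders in the IAO basis, at B3LYP-D3(BJ)/def2-SVP. The exchanged group stands on C3. The bond to ask about next is C7-C3, beside its partner C6-C4. C7-C3 and C6-C4 are about equally far along at the transition state of the hydroxymethyl member, and C6-C4 and C7-C3 are about equally far along at the transition state of the methylthio member. On the position of the saddle point, the transition state is early in both members. Set side by side, the two members are about the same in the mean share of their change in bond order that the two forming bonds have made, the charge on C6, the charge on C7, the charge on C4 and the synchronicity, all at the transition state. The atom still to look at is C3, the carbon that carries the exchanged group. There, the charge on C3 at the transition state of the methylthio member, -0.26 e, is more negative than that at the transition state of the hydroxymethyl member, -0.11 e.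

Where does the step end? In the ring of the product, the reaction energy in electronic energy between the separate, relaxed molecules of the two sides at ωB97M-V/def2-TZVP//B3LYP-D3(BJ)/def2-SVP in the gas phase for the hydroxymethyl member, -91.6 kcal/mol, and that for the methylthio member, -91.9 kcal/mol, are about the same. Finally, the barrier in electronic energy above the separated molecules at B3LYP-D3(BJ)/def2-SVP in the gas phase for the hydroxymethyl member, -3.8 kcal/mol, is higher than that for the methylthio member, -5.6 kcal/mol.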